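What bonds change in the step `C[CH:3]1[C:7](=O)[N:9]1[C:8](N)=O>>C[CH:3]([C:8](N)=O)[N:9]=[C:7]=O`, and what does its barrier say for a further step of the same kind? As drawn, C3 carries a methyl group and one hydrogen, C7 carries a carbonyl oxygen, C8 carries a carbonyl oxygen and an amino group, and N9 is bonded to C3, C7 and C8. A carbon-carbon bond forms, a carbon-carbon bond breaks, a carbon-nitrogen bond breaks and a carbon-nitrogen single bond becomes a double bond: this pattern the step shares with the other members of its class, steps that start from one molecule, all from two public data sets, all recomputed at one level. For the class it counts which bonds change and which of them share an atom, nothing else in the molecule; no member has more than 10 non-hydrogen atoms. The reactant `C[CH:3]1[C:7](=O)[N:9]1[C:8](N)=O` is a single molecule built on a three-membered ring of C3, C7 and N9, a lactam whose ring nitrogen holds the urea carbon C8 outside the ring. C3-C7 breaks, which opens the three-membered ring. N9-C8 breaks, which takes the urea carbon off the nitrogen. C3-C8 forms, and N9-C7 rises to a double bond. At the saddle point the reacting atoms C3, C7, N9 and C8 form a ring of four atoms. The product `C[CH:3]([N:9]=[C:7]=O)[C:8](N)=O` is an open chain: C3 now bears the primary amide group through C8, and N9 and C7 make up an isocyanate group on C3, with its oxygen on C7. B3LYP-D3(BJ)/def2-SVP for energies, geometries and harmonic frequencies alike, an ideal gas at 298.15 K and 1 atm; in this class one molecule passes through the saddle point, and barriers count from the minimum at the reactant end of the path. The Gibbs free energy of activation is the electronic barrier plus the changes in zero-point energy and thermal enthalpy, plus the entropy term, which is minus the temperature times the change in entropy. This step's barrier goes from 63.0 kcal/mol in electronic energy to 61.7 kcal/mol in free energy: by -1.3 kcal/mol. The class is counted over 151 steps: their median correction is -3.0 kcal/mol, and four in five of them fall between -4.1 kcal/mol and -1.5 kcal/mol; the step told here lies over that range. With only the electronic barrier of a further step in hand: take off 3.0 kcal/mol, keep 1.5 kcal/mol as margin; at least four of five counted steps lay inside. What the median correction gives here, 60.0 kcal/mol, misses the computed 61.7 kcal/mol by 1.7 kcal/mol: outside the margin.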